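The forecaster could see the two structures, the bonds that change, the level and the medium; it could see no number from the calculation. The starting material is `C/[C:1](=[N:7]\c1ccc(C#N)cc1)[O:2][c:3]1ccccc1`. C1 carries a methyl group, a single bond to O2 and a double bond to N7. O2 carries a plain phenyl ring through its carbon C3, and N7 carries a second ring with a cyano group opposite the nitrogen. The product is `C[C:1](=[O:2])[N:7]([c:3]1ccccc1)c1ccc(C#N)cc1`, where both rings stand on N7 and C1 is a carbonyl carbon. At C3, the bond C3-N7 forms and C3-O2 breaks. In the same step O2-C1 rises to a double bond and C1-N7 drops to a single bond. How high is the climb for that shift, and what does the top look like?

The forecaster reasoned that the phenyl ring would shift from O2 to N7 through a cyclic arrangement of C1, O2, C3 and N7. It thought that N7 would attack the ipso carbon C3 in the manner of a nucleophile on an aromatic ring. The bond from that same carbon to O2 should break in the same motion. The forecaster assumed that C3 would have to pass through a tetrahedral-like state. It argued that the migrating ring would carry no group to take up the negative charge arriving on it. The forecaster thought the cyano group on the other ring would make N7 a poorer nucleophile and would do nothing for the migrating ring. It expected this to raise the barrier slightly. The forecaster assumed that the step would release energy overall but that this would not rescue the barrier. It reasoned its way from these points to a figure for the barrier.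

For the geometry, the forecaster concluded that C3-N7 and C3-O2 would both be long at the transition state and roughly equal. It reasoned that making and breaking bonds at one carbon would be concerted and fairly synchronous. It judged that this would give a central transition state.

Now to the calculation. For its energies, the level is ωB97M-V/def2-TZVP//B3LYP-D3(BJ)/def2-SVP in the gas phase and the energies are given in free energy (low modes after Grimme, 1 atm), unless something else is named; a barrier is counted from the minimum at the reactant end of the path. The shift of the ring from O2 to N7 comes with a barrier in free energy (low modes after Grimme, 1 atm) above the minimum at the reactant end of the path at ωB97M-V/def2-TZVP//B3LYP-D3(BJ)/def2-SVP in the gas phase that comes to 43.7 kcal/mol. The blind forecast of 39.0 kcal/mol for the barrier in free energy (low modes after Grimme, 1 atm) above the minimum at the reactant end of the path at ωB97M-V/def2-TZVP//B3LYP-D3(BJ)/def2-SVP in the gas phase came out 4.7 kcal/mol too low. The step as a whole carries a -11.5 kcal/mol reaction energy in free energy (low modes after Grimme, 1 atm) between the minima at the two ends of the path at ωB97M-V/def2-TZVP//B3LYP-D3(BJ)/def2-SVP in the gas phase.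

Next, the bonds at the migrating carbon. The new bond ends as C3-N7 at 1.43 Å at the product end of the path, and the optimised structure has C3-N7 at 1.88 Å at the transition state. The forecast of 1.95 Å for C3-N7 came out 0.07 Å too long, which counts as a hit. The bond to oxygen starts out as C3-O2 at 1.39 Å at the reactant end of the path and reaches C3-O2 at 1.78 Å at the transition state. The forecast of 1.90 Å for C3-O2 came out 0.12 Å too long, which counts as a hit.

Lengths alone give only part of the story of the bonding, and for the rest, the charges are IAO charges and the bond orders are of Wiberg's kind, in the IAO basis, at B3LYP-D3(BJ)/def2-SVP. The calculation has C3-N7 with a bond order of 0.47 at the transition state and C3-O2 with a bond order of 0.51. At C1 there is O2-C1 with a bond order of 1.34 beside C1-N7 with a bond order of 1.46.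

The charges on the three atoms around the moving ring come next. The migrating carbon goes from C3 with a charge of 0.20 e at the reactant end of the path to C3 with a charge of 0.23 e at the transition state. The oxygen goes from O2 with a charge of -0.31 e at the reactant end of the path to O2 with a charge of -0.38 e at the transition state. The nitrogen goes from N7 with a charge of -0.32 e at the reactant end of the path to N7 with a charge of -0.24 e at the transition state.

What remains is the look of the top of the climb. In the calculation, along the path the bonds change in one stage. C3-N7 has made 47% of its change in bond order at the transition state, and C3-O2 has made 47% of its change in bond order. On average the two forming and breaking bonds stand at 47% of their change in bond order. The blind forecast that the transition state would be central holds: this is a central transition state.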